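Which bonds have to be made and broken in `CC[S@@:7](=O)[O:4][CH2:3][C:5]#[C:2]CC(=O)OC>>CC[S:7](=O)(=[O:4])[C:2](CC(=O)OC)=[C:5]=[CH2:3]`? C2-S7 has to form and C3-O4 has to break.

The step drawn here, read from left to right, is a [2,3] rearrangement of a propargyl sulfinate to an allenyl sulfone.

What carries these bonds in the reactant? S7 is a stereocentre as drawn and bears an ethyl group, a doubly bonded oxygen and O4. O4 joins S7 to the methylene carbon C3, and C3 is bonded to C5. C5 and C2 are the two ends of the triple bond, and C2 bears a methylene group that leads to the methyl ester.

What is new in the product? C5-C3 rises to a double bond, and C2-C5 is a double bond where the reactant has a triple bond, which gives the allene with C3 as its terminal methylene carbon. O4-S7 rises to a double bond, so S7 is a sulfone sulfur bearing C2.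

Which atoms make up the ring at the saddle point? S7, O4, C3, C5 and C2 are the reacting atoms, and there they form a ring of five atoms.

Geometries from B3LYP-D3(BJ)/def2-SVP; on them electronic energies in the gas phase, barriers from the reactant at its lowest located minimum. This step's barrier reads 32.9 kcal/mol at B3LYP-D3(BJ)/def2-SVP and 27.2 kcal/mol at ωB97M-V/def2-TZVP, a move by -5.7 kcal/mol. In its class 85 steps are computed alike, median move -4.6 kcal/mol; the middle eight tenths reach from -6.4 kcal/mol to +0.5 kcal/mol: this step lies inside that span. The class's median move, -4.6 kcal/mol, is smaller than the allowance, so it is the allowance that counts; the barrier at ωB97M-V/def2-TZVP of a next step computed alike is estimated by its barrier at B3LYP-D3(BJ)/def2-SVP with the class's median added, give or take 5.1 kcal/mol: in eight of ten cases or more a counted step stayed within the allowance. With no median added, this step's two barriers, 32.9 kcal/mol and 27.2 kcal/mol, are 5.7 kcal/mol apart; once the median is added the distance is 1.1 kcal/mol (the sum: 28.3 kcal/mol): within the allowance. This step is one of the 85 steps counted.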